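`[N-:4]=[N+:7]=[O:9].COc1ccccc1C[C:1]#[CH:2]>>COc1ccccc1C[c:1]1[o:9][n:7][n:4][cH:2]1`

`[N-:4]=[N+:7]=[O:9].Fc1cc(F)cc(C[C:1]#[CH:2])c1>>Fc1cc(F)cc(C[c:1]2[o:9][n:7][n:4][cH:2]2)c1`

Taken from left to right as drawn, each of the two reactions is a 1,3-dipolar cycloaddition of nitrous oxide to an alkyne.

Both reactions use the same nitrous oxide, a chain of N4, N7 and O9, and both alkynes have the same working end: C2 carries the terminal hydrogen, and C1, triple-bonded to C2, carries a methylene group. On the left-hand side of each reaction stand these two molecules. On the right-hand side stands one molecule with a five-membered ring, which runs from C1 to O9, N7, N4 and C2 and back to C1. O9-C1 and N4-C2 are the two new bonds. The triple bond between C1 and C2 is gone, as are the double bond drawn between N7 and O9 and the formal charges on N4 and N7. The one change of group lies on the far side of the methylene: the 2-methoxyphenyl member has a benzene ring with a methoxy group on the ring carbon next to the attachment point, and the 3,5-difluorophenyl member has a benzene ring with two fluorines, each two ring bonds from that point. In both members, this aryl group sits on the methylene, one atom away from C1, on the alkyne on the left-hand side and on the new ring on the right-hand side.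

What is compared throughout is the reaction energy at B3LYP-D3(BJ)/def2-SVP in the gas phase; right-hand side less left-hand side, taken between the separate, relaxed molecules of the two sides: that is either member's reaction energy; the same structures, optimised at B3LYP-D3(BJ)/def2-SVP, are used for both kinds of energy, and the harmonic frequencies come from that level; lower means more negative or less positive, and a lower member is named only where the two differ by more than 1.0 kcal/mol; in the free energies the temperature is 298.15 K and each molecule is an ideal gas at 1 atm; both reactions join two molecules into one; the entropy lost with the free motion of two molecules enters only the free energy, with a plus sign.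

Taken in electronic energy, the reaction energy is -48.4 kcal/mol in the 2-methoxyphenyl member's case and -45.6 kcal/mol in the 3,5-difluorophenyl member's, so that the 2-methoxyphenyl member lies 2.8 kcal/mol lower.

In free energy the reaction energy of the 2-methoxyphenyl member is -33.9 kcal/mol and that of the 3,5-difluorophenyl member -30.9 kcal/mol: the 2-methoxyphenyl member is lower in reaction energy by 3.0 kcal/mol.

The difference, the 3,5-difluorophenyl member's reaction energy less the 2-methoxyphenyl member's, is what a formal exchange would cost or give: the 3,5-difluorophenyl member's reaction forwards together with the 2-methoxyphenyl member's backwards.

The 2-methoxyphenyl member's reaction energy shifts by +14.5 kcal/mol between electronic energy and free energy; the 3,5-difluorophenyl member's shifts by +14.7 kcal/mol; the difference between the two changes by 0.2 kcal/mol, from +2.8 kcal/mol to +3.0 kcal/mol.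

From 31 reactions of this class 30 pairs were formed and counted: signs aside, the median is 14.7 kcal/mol for a reaction energy's shift and 0.3 kcal/mol for a difference's change, and 0.6 kcal/mol bounds the change in eight pairs out of ten; a lower member can be named in electronic energy in 13 pairs: in free energy the same member is lower in 12, the other in none, and the call is too close in 1; this pair was itself counted for the class.

In the case of one more pair from this class, the difference in electronic energy serves as the estimate in free energy, to within 0.6 kcal/mol eight times out of ten; of the 13 ranked pairs the ranking survives in 12; single reaction energies are shifted at least twice as much, 14.7 kcal/mol against 0.3 kcal/mol in the median; agreement between the two settings is counted; the accuracy of the harmonic treatment is a separate matter.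

Carried over unchanged, this pair's difference would be off by 0.2 kcal/mol, within the 0.6 kcal/mol allowed; the 2-methoxyphenyl member stays the lower member, in electronic energy and in free energy.

How often such an estimate holds was counted on some computed cases of the class; for further cases it may hold less often.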